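Same two molecules, two ways to join them. I write the pair out with labels: `FC(F)[C:8]#[N+:3][S-:6]` and `C[C:7](C)=[CH:9]CC#N`. One molecule holds the chain C8, N3, S6, with a carbon at one end and a sulfur at the other. The other holds a double bond between C7 and C9. C7 carries the two methyl groups. C9 carries one hydrogen and the methylene arm with the cyano group. The two ends of the chain can meet the two carbons of the double bond in two orientations, and I have to keep these apart.

One orientation is `FC(F)[C:8]#[N+:3][S-:6].C[C:7](C)=[CH:9]CC#N>>C[C:7]1(C)[C:8](C(F)F)=[N:3][S:6][C@H:9]1CC#N`. I call it the methyl-bearing carbon at carbon path. C8-C7 forms and S6-C9 forms. The other orientation is `FC(F)[C:8]#[N+:3][S-:6].C[C:7](C)=[CH:9]CC#N>>C[C:7]1(C)[S:6][N:3]=[C:8](C(F)F)[C@H:9]1CC#N`. This is the methyl-bearing carbon at sulfur path. Here C8-C9 forms and S6-C7 forms. Each product as drawn has a five-membered ring with sulfur and nitrogen side by side. What differs is which carbon of the double bond ends up on sulfur. In both, C8-N3 is drawn triple on the left and double on the right, and C7-C9 is drawn double on the left and single on the right.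

Three things are open. How far have the new bonds come at each transition state? How high is each barrier? Where do the two transition states differ?

I start with the bonds. For the numbers on them, by bond order is meant the Wiberg bond order in the IAO basis, by charge the IAO charge, at B3LYP-D3(BJ)/def2-SVP. I take the methyl-bearing carbon at carbon path now. C8-C7 stands at 28% of its change in bond order at the transition state of the methyl-bearing carbon at carbon path, and S6-C9 stands at 24% of its change in bond order. I move to the other orientation. C8-C9 stands at 28% of its change in bond order at the transition state of the methyl-bearing carbon at sulfur path, and S6-C7 stands at 21% of its change in bond order. I ask where the two saddle points lie along their paths. The transition state is early in both paths.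

Now the heights. Energies are given in electronic energy at ωB97M-V/def2-TZVP//B3LYP-D3(BJ)/def2-SVP in the gas phase, unless something else is named, and a barrier is counted from the separated molecules. I set the two paths next to each other. From the methyl-bearing carbon at sulfur path to the methyl-bearing carbon at carbon path the barrier in electronic energy above the separated molecules at ωB97M-V/def2-TZVP//B3LYP-D3(BJ)/def2-SVP in the gas phase goes up by 1.2 kcal/mol, from 6.9 kcal/mol to 8.1 kcal/mol. In the calculation, the methyl-bearing carbon at sulfur path is favoured over the methyl-bearing carbon at carbon path, of the paths computed.

Now the two products. The reaction energy in electronic energy between the separate, relaxed molecules of the two sides at ωB97M-V/def2-TZVP//B3LYP-D3(BJ)/def2-SVP in the gas phase on the methyl-bearing carbon at sulfur path, -60.6 kcal/mol, and that on the methyl-bearing carbon at carbon path, -59.6 kcal/mol, are about the same.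

I turn to the charges at the two saddle points, one atom at a time. For C8, the charge on C8 at the transition state of the methyl-bearing carbon at sulfur path, 0.05 e, and that at the transition state of the methyl-bearing carbon at carbon path, 0.04 e, are about the same. For S6, the charge on S6 at the transition state of the methyl-bearing carbon at carbon path, 0.05 e, is more positive than that at the transition state of the methyl-bearing carbon at sulfur path, 0.02 e. The two carbons of the old double bond remain. On this side of the fork they carry 0.03 e on C7 at the transition state of the methyl-bearing carbon at carbon path and -0.13 e on C9. Across the fork they carry -0.17 e on C9 at the transition state of the methyl-bearing carbon at sulfur path and 0.07 e on C7.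

One more look at the two barriers. The barrier in electronic energy above the separated molecules at B3LYP-D3(BJ)/def2-SVP in the gas phase on the methyl-bearing carbon at carbon path, 1.9 kcal/mol, is higher than that on the methyl-bearing carbon at sulfur path, 0.2 kcal/mol.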